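What could the forecaster see, and what could it not? It saw the structures, the bonds that change, the level and the medium, and it saw no number of the calculation. The reaction as drawn is `[BH3-:4][NH3+:7].C/[N:9]=[CH:6]/CC1CCC1>>[BH2:4][NH2:7].C[NH:9][CH2:6]CC1CCC1`. The step drawn here, read from left to right, is a transfer of two hydrogens from an amine borane to an imine. Partner A is `[BH3-:4][NH3+:7]`, which bears H4, B4, N7 and H7, and partner B is `C/[N:9]=[CH:6]/CC1CCC1`, which bears C6 and N9. Reading the labels across the arrow, H7-N9 and H4-C6 form, H7-N7 and B4-H4 break, and C6-N9 drops to a single bond. The four-membered carbon ring of partner B is drawn alike on both sides. The drawing leaves three things open: how high the climb is, how long the changing bonds are at the transition state, and how far along the step stands there.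

The forecaster reasoned that one cyclic motion would carry both hydrogens across. It reasoned that boron would hand H4 to C6 as hydride and that N7 would hand H7 to N9 as a proton. The forecaster judged that the barrier should carry an intrinsic cost for stretching two bonds at once and for organising a cyclic arrangement. It should also carry an entropy penalty for bringing two molecules together. The large release of energy was expected to take a moderate amount off again. At the saddle point the forecaster expected the hydride motion to lead and the proton motion to lag. It reasoned that H7 would still sit close to N7 and that the new H7-N9 contact would still be long. The forecaster concluded that the saddle point should sit early, because the proton transfer would be incomplete and the step strongly downhill.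

Before any height can be trusted, its terms must be fixed. Unless something else is named, an energy here is a free energy (low modes after Grimme, 1 M) at ωB97M-V/def2-TZVP on geometries from B3LYP-D3(BJ)/def2-SVP in the gas phase, and a barrier is counted from the separated molecules. Does the step pay at all? Across it the calculation finds a reaction energy of -25.2 kcal/mol in free energy (low modes after Grimme, 1 M) between the separate, relaxed molecules of the two sides at ωB97M-V/def2-TZVP//B3LYP-D3(BJ)/def2-SVP in the gas phase. What does reaching the transition state cost each molecule, and what comes back? The electronic distortion energy of partner A at B3LYP-D3(BJ)/def2-SVP in the gas phase, 31.1 kcal/mol, is larger than that of partner B, 9.5 kcal/mol. The 31.1 kcal/mol of electronic energy to distort partner A, the 9.5 kcal/mol of electronic energy to distort partner B and the electronic interaction energy of -36.0 kcal/mol between them add up to the barrier of 4.6 kcal/mol in electronic energy above the separated molecules at B3LYP-D3(BJ)/def2-SVP in the gas phase. For the height in question the calculation gives a barrier of 19.8 kcal/mol in free energy (low modes after Grimme, 1 M) above the separated molecules at ωB97M-V/def2-TZVP//B3LYP-D3(BJ)/def2-SVP in the gas phase. The blind forecast of 26.0 kcal/mol for the barrier in free energy (low modes after Grimme, 1 M) above the separated molecules at ωB97M-V/def2-TZVP//B3LYP-D3(BJ)/def2-SVP in the gas phase was 6.2 kcal/mol too high.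

Is there an intermediate on the way? The path runs in one stage. The next thing to ask is where H7 stands. For H7-N7 the path offers an H7-N7 distance of 1.05 Å at the reactant end of the path and then an H7-N7 distance of 1.29 Å at the transition state. The forecast of 1.12 Å for H7-N7 was 0.17 Å too short. H7-N9 comes in with an H7-N9 distance of 1.29 Å. The forecast of 1.62 Å for H7-N9 was 0.33 Å too long. On the other side, B4-H4 has a B4-H4 distance of 1.23 Å at the reactant end of the path and then a B4-H4 distance of 1.33 Å at the transition state. H4-C6 has an H4-C6 distance of 1.64 Å and then an H4-C6 distance of 1.12 Å at the product end of the path.

How far along, then, does the step stand? The measure here is bond order. By bond order is meant the Wiberg bond order in the IAO basis, by charge the IAO charge, at B3LYP-D3(BJ)/def2-SVP. Between the heavy atoms the transition state has a C6-N9 bond order of 1.51 at the transition state and a B4-N7 bond order of 0.93. For the proton, H7-N9 has made 41% of its change in bond order, and H7-N7 has made 42% of its change in bond order. H7-N7 and H7-N9 are about equally far along at the transition state. For the hydride, H4-C6 has made 28% of its change in bond order at the transition state, and B4-H4 has made 32% of its change in bond order. B4-H4 and H4-C6 are about equally far along at the transition state. The forecast that the hydride would lead and the proton lag does not hold: by bond order the proton is further along. On average the four forming and breaking bonds stand at 36% of their change in bond order at the transition state. The blind forecast that the transition state would be early holds: the saddle point is early.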